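How high is the barrier of this step, and is there one right number for it?

Begin with the two partners as drawn: `CC(=O)/[CH:6]=[N+:8](/C)[O-:5].CC(C)C[C:7]#[CH:4]>>CC(=O)[C@H:6]1[N:8](C)[O:5][C:7](CC(C)C)=[CH:4]1`. C6 carries an acetyl group and is double-bonded to N8, which bears a methyl group and O5. N8 has a formal positive charge and O5 a formal negative one. In the other partner, C4 and C7 are joined by a triple bond; C4 is the terminal carbon with its hydrogen, and C7 carries an isobutyl group. Two bonds form, C6-C4 and O5-C7, while C6-N8 drops to a single bond and C4-C7 to a double bond. The product holds a ring of five atoms.

As drawn, from left to right, this step is a 1,3-dipolar cycloaddition of a nitrone to an alkyne.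

From the structures one would expect the acetyl group to make the nitrone a somewhat better acceptor. The forecaster judged the alkyne to be an unactivated partner, and it expected no strong activation from the pairing. It also expected the isobutyl group on C7 to add a small cost to forming O5-C7. The forecaster expected a strongly exothermic step, since two new sigma bonds would replace one alkyne pi bond.

Now we need a convention: energies are given in electronic energy at ωB97M-V/def2-TZVP//B3LYP-D3(BJ)/def2-SVP in the gas phase and a barrier is counted from the separated molecules, unless something else is named. The calculation arrives at a barrier that comes to 11.2 kcal/mol above the separated molecules, in electronic energy at ωB97M-V/def2-TZVP//B3LYP-D3(BJ)/def2-SVP in the gas phase. On the height of the climb, the blind forecast of 17.5 kcal/mol for the barrier in electronic energy above the separated molecules at ωB97M-V/def2-TZVP//B3LYP-D3(BJ)/def2-SVP in the gas phase turned out 6.3 kcal/mol too high.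

That answers the first half of your question, so let us move the zero. Take the complex of the two partners as the start, and the same saddle point has a barrier that comes to 17.3 kcal/mol above the complex of the two partners, in electronic energy at ωB97M-V/def2-TZVP//B3LYP-D3(BJ)/def2-SVP in the gas phase. Counted from the complex of the two partners the barrier in electronic energy at B3LYP-D3(BJ)/def2-SVP in the gas phase is 7.7 kcal/mol higher than counted from the separated molecules. One caution: in a basis of this size each partner borrows the other's basis functions once the two are close, which lowers the complex and the transition state by a few kcal/mol against the separated molecules (basis-set superposition).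

Next comes the level of theory. The barrier in electronic energy above the separated molecules in the gas phase, always with the saddle point and the minima on both sides as optimised at B3LYP-D3(BJ)/def2-SVP, comes to 7.9 kcal/mol at B3LYP-D3(BJ)/def2-SVP, 7.0 kcal/mol at B3LYP-D3(BJ)/6-31G(d), 6.4 kcal/mol at PBE0-D3(BJ)/def2-SVP, 10.1 kcal/mol at ωB97X-D/def2-SVP and 11.2 kcal/mol at ωB97M-V/def2-TZVP. Staying with one functional and changing the basis, with B3LYP-D3(BJ)/def2-SVP as the reference, B3LYP-D3(BJ)/6-31G(d)//B3LYP-D3(BJ)/def2-SVP moves the barrier, counted from the separated molecules, by no more than 0.9 kcal/mol, in electronic energy in the gas phase: the two values count as about the same. A change of functional is the other case: with B3LYP-D3(BJ)/def2-SVP as the reference, PBE0-D3(BJ)/def2-SVP//B3LYP-D3(BJ)/def2-SVP gives a barrier, counted from the separated molecules, that is 1.5 kcal/mol lower, in electronic energy in the gas phase. In the same comparison, with B3LYP-D3(BJ)/def2-SVP as the reference, ωB97X-D/def2-SVP//B3LYP-D3(BJ)/def2-SVP gives a barrier, counted from the separated molecules, that is 2.2 kcal/mol higher, in electronic energy in the gas phase.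

Where does the step lead? The step ends with a reaction energy of -51.8 kcal/mol between the separate, relaxed molecules of the two sides, in electronic energy at ωB97M-V/def2-TZVP//B3LYP-D3(BJ)/def2-SVP in the gas phase. The blind forecast of -42.0 kcal/mol for the reaction energy in electronic energy between the separate, relaxed molecules of the two sides at ωB97M-V/def2-TZVP//B3LYP-D3(BJ)/def2-SVP in the gas phase turned out 9.8 kcal/mol too high. The path itself closes with a reaction energy of -45.0 kcal/mol between the minima at the two ends of the path, in electronic energy at ωB97M-V/def2-TZVP//B3LYP-D3(BJ)/def2-SVP in the gas phase. The geometry's own level gives a reaction energy of -39.9 kcal/mol between the minima at the two ends of the path, in electronic energy at B3LYP-D3(BJ)/def2-SVP in the gas phase.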